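`N#CC[N:8]=[N+:3]=[N-:4].C[C:2](C)=[CH2:9]`

Take one methyl group off C2 of the alkene `[CH2:9]=[C:2](C)C` and put a cyclopropyl group in its place: this gives `C=C(C)C1CC1`, and it is the single change between the two reactions. The partner in both is the azide `N#CC[N:8]=[N+:3]=[N-:4]`, with its cyanomethyl group on N8.

Where does the varied group sit relative to the reacting atoms? It sits directly on one of them. In each reaction, N8 bonds to C2 and N4 bonds to the methylene carbon C9. These are the two new bonds, and they close a ring of five atoms: C2, N8, N3, N4 and C9. C2-C9 drops to a single bond, and N8-N3 drops to a single bond. C2 ends up as a ring carbon that carries the methyl group and the varied group.

Three questions are open. What does the change on C2 do to the barrier? What do the two transition states look like, bond by bond? Where does each reaction end?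

Take the barrier. For the energies of this step, unless something else is named, an energy here is an electronic energy at ωB97M-V/def2-TZVP on geometries from B3LYP-D3(BJ)/def2-SVP in the gas phase, and a barrier is counted from the separated molecules. In the calculation, going from the methyl member to the cyclopropyl member lowers the barrier in electronic energy above the separated molecules at ωB97M-V/def2-TZVP//B3LYP-D3(BJ)/def2-SVP in the gas phase by 1.6 kcal/mol, from 18.9 kcal/mol to 17.3 kcal/mol.

Now the transition states. The varied group stands on C2. The bond to ask about next is N8-C2, the new bond on that carbon, and then N4-C9 at the methylene end. How far have these bonds come, how evenly do they change, and what charge sits on each of the four atoms that join? For these quantities, the charges are IAO charges and the bond orders are of Wiberg's kind, in the IAO basis, at B3LYP-D3(BJ)/def2-SVP. Comparing the two optimised structures, the two members are about the same in the mean share of their change in bond order that the two forming bonds have made, the charge on N8, the charge on N4, the charge on C2, the charge on C9 and the synchronicity, all at the transition state.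

Where do these structures stand on the path? The transition state is early in both members.

Where does each reaction end? The ring closure gives `CC1(C)CN=NN1CC#N` from the methyl member and `C[C@@]1(C2CC2)CN=NN1CC#N` from the cyclopropyl member. For these two products, the reaction energy in electronic energy between the separate, relaxed molecules of the two sides at ωB97M-V/def2-TZVP//B3LYP-D3(BJ)/def2-SVP in the gas phase for the methyl member, -32.7 kcal/mol, and that for the cyclopropyl member, -33.3 kcal/mol, are about the same.

The barrier can also be read at the level of the geometries themselves. There, the barrier in electronic energy above the separated molecules at B3LYP-D3(BJ)/def2-SVP in the gas phase for the methyl member, 12.2 kcal/mol, is higher than that for the cyclopropyl member, 10.2 kcal/mol.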